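`Cl[C:3]([CH:7]=[C:5]=[O:2])=[O:10].C[C:1](c1c(F)c(F)c(F)c(F)c1F)=[O:4]>>C[C@:1]1(c2c(F)c(F)c(F)c(F)c2F)[O:10][C:3](Cl)=[CH:7][C:5](=[O:2])[O:4]1`

`C[C:3](=[O:10])[CH:7]=[C:5]=[O:2].C[C:1](c1c(F)c(F)c(F)c(F)c1F)=[O:4]>>C[C:3]1=[CH:7][C:5](=[O:2])[O:4][C@@:1](C)(c2c(F)c(F)c(F)c(F)c2F)[O:10]1`

Taken from left to right as drawn, the one reaction is a [4+2] cycloaddition of an alpha-oxoketene with a carbonyl compound to a 1,3-dioxin-4-one and so is the other.

The same ketone stands on the left-hand side of both reactions, with its carbonyl group made up of C1 and O4, and C1 carries a pentafluorophenyl ring and a methyl group. Beside it stands an alpha-oxoketene, whose chain runs from O2 through C5 and C7 to C3 and ends in O10: O2, C5 and C7 form the ketene unit, and C3 and O10 form a further carbonyl group. The right-hand side of each reaction is one molecule, a six-membered ring that runs through C1, O10, C3, C7, C5 and O4. Two bonds form, O10-C1 and C5-O4, and they join the two molecules of the left-hand side at both ends. No connection between two atoms is gone on the right-hand side; what is lost is double-bond character: C1-O4, O10-C3 and C7-C5 each drop to a single bond. C3-C7 rises to a double bond. The one group that is changed stands on C3: a chlorine atom in the chloro member, a methyl group in the methyl member. On the left-hand side this group sits on the carbonyl carbon of the alpha-oxoketene, on the right-hand side on a ring carbon of the new double bond, and on each side its carbon C3 is itself one of the atoms whose bonds change.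

The structures of reactants and products were optimised once, at B3LYP-D3(BJ)/def2-SVP, and both levels use them; the reaction energies compared are electronic ones, for the gas phase; lower means more negative or less positive, and a lower member is named only where the two differ by more than 1.0 kcal/mol; both reaction energies are defined alike: the difference between the separate, relaxed molecules of the two sides, with the left-hand side subtracted. At M06-2X/def2-TZVP the reaction energy of the chloro member is -17.9 kcal/mol and that of the methyl member -29.0 kcal/mol; the methyl member's reaction energy is the lower of the two, by 11.1 kcal/mol. The chloro member has a reaction energy of -17.0 kcal/mol at ωB97M-V/def2-TZVP, the methyl member one of -28.1 kcal/mol: a difference of 11.1 kcal/mol, and the methyl member lies lower. The difference, the methyl member's reaction energy less the chloro member's, is itself a reaction energy: that of a formal exchange, the methyl member's reaction run forwards and the chloro member's run backwards. Putting ωB97M-V/def2-TZVP in place of M06-2X/def2-TZVP shifts the chloro member's reaction energy by +0.9 kcal/mol and the methyl member's by +0.9 kcal/mol: the difference stays at -11.1 kcal/mol, the same to the tenth. From 468 reactions of this class 824 pairs were formed and counted: a reaction energy shifts by 1.9 kcal/mol in the median, a difference by 0.3 kcal/mol (sizes only); eight in ten differences change by 0.5 kcal/mol at most; a lower member is named at M06-2X/def2-TZVP in 567 pairs; at ωB97M-V/def2-TZVP that member stays lower in 527, gives way in none, and the call is too close in 40; this pair is part of that count. If the pair is a new one of this class, estimate the difference at ωB97M-V/def2-TZVP by the one at M06-2X/def2-TZVP; eight times out of ten the two lie within 0.5 kcal/mol; in 527 of the 567 ranked pairs the lower member stays the same; for a single reaction energy the median shift is 1.9 kcal/mol, two times the difference's 0.3 kcal/mol or more; the 0.5 kcal/mol reflects how the differences scatter, not how accurate either level is. In this pair the difference is the same to the tenth at both settings, within the rule's 0.5 kcal/mol; and the methyl member keeps the lower reaction energy from M06-2X/def2-TZVP to ωB97M-V/def2-TZVP.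

How often such an estimate holds was counted on some computed cases of the class; for further cases it may hold less often.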